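`[H]/N=[C:5](\C)[C:4](=C)[N:8]=[C:1]=C`

A: Two bonds carry the step. C5-N8 forms and C4-C5 breaks. The imine carbon C5, with its methyl group, leaves C4 and ends on the neighbouring nitrogen N8. Written out, the step is `[H]/N=[C:5](\C)[C:4](=C)[N:8]=[C:1]=C>>[H]/N=[C:5](\C)[N+:8]([C-:1]=C)=[C:4]=C`.

B: What happens around N8 in the drawings?

A: In `[H]/N=[C:5](\C)[C:4](=C)[N:8]=[C:1]=C` N8 is neutral and has two neighbours, C4 and C1. In `[H]/N=[C:5](\C)[N+:8]([C-:1]=C)=[C:4]=C` it has three neighbours, C5 among them, and bears a formal positive charge. C1 bears the formal negative charge. N8-C1 drops to a single bond, and C4-N8 rises to a double bond.

B: And the saddle point?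

A: There the reacting atoms C4, C5 and N8 form a ring of three atoms.

B: Then my questions. How high is the barrier for this shift? How much does the number move when another level is put on the same optimised structures? Does the reaction energy move as well?

A: A convention comes before any energy: the level is B3LYP-D3(BJ)/def2-SVP in the gas phase and the energies are given in electronic energy, unless something else is named; a barrier is counted from the minimum at the reactant end of the path.

B: Start with the geometry's own level.

A: For the climb the calculation gives an 89.1 kcal/mol barrier in electronic energy above the minimum at the reactant end of the path at B3LYP-D3(BJ)/def2-SVP in the gas phase.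

B: Next, the level without the dispersion term in its name.

A: As a single point the calculation gives an 87.9 kcal/mol barrier in electronic energy above the minimum at the reactant end of the path at B3LYP/def2-SVP//B3LYP-D3(BJ)/def2-SVP in the gas phase.

B: And the third level?

A: There the calculation gives a 92.3 kcal/mol barrier in electronic energy above the minimum at the reactant end of the path at ωB97M-V/def2-TZVP//B3LYP-D3(BJ)/def2-SVP in the gas phase.

B: Now the reaction energies, in the same order.

A: For the geometry's own level the calculation gives a reaction energy of 64.3 kcal/mol in electronic energy between the minima at the two ends of the path at B3LYP-D3(BJ)/def2-SVP in the gas phase. The second level yields a reaction energy of 64.0 kcal/mol in electronic energy between the minima at the two ends of the path at B3LYP/def2-SVP//B3LYP-D3(BJ)/def2-SVP in the gas phase. The third yields a reaction energy of 68.7 kcal/mol in electronic energy between the minima at the two ends of the path at ωB97M-V/def2-TZVP//B3LYP-D3(BJ)/def2-SVP in the gas phase.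

B: Then the shifts of the barrier against the starting level.

A: According to the calculation, going from B3LYP-D3(BJ)/def2-SVP to B3LYP/def2-SVP//B3LYP-D3(BJ)/def2-SVP, in electronic energy in the gas phase, lowers the barrier, counted from the minimum at the reactant end of the path, by 1.2 kcal/mol.

B: And the other one?

A: According to the calculation, going from B3LYP-D3(BJ)/def2-SVP to ωB97M-V/def2-TZVP//B3LYP-D3(BJ)/def2-SVP, in electronic energy in the gas phase, raises the barrier, counted from the minimum at the reactant end of the path, by 3.2 kcal/mol.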